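I start with the drawing: `FC[C:6]#[CH:1].C1CO[BH:7]O1>>FC[C:6](=[CH2:1])[B:7]1OCCO1`. C1 is the end carbon of the alkyne and bears one hydrogen. C6 is the inner alkyne carbon. It bears a methylene group, and that methylene bears the fluorine. So the fluorine sits one carbon away from the reacting carbons. The other partner holds a five-membered ring: one boron, two oxygens, two carbons. Both oxygens are bonded to the boron. That boron is B7, and it carries H7.

Now I list the bond changes. C6-B7 forms. C1-H7 forms. B7-H7 breaks. So H7 ends up on the end carbon, and the boron ends up on the inner carbon. On the right, C1 bears two hydrogens, one of them the former H7. C6 bears the boron ring and the fluoromethyl group. C6 and C1 are joined by a triple bond on the left and a double bond on the right.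

As drawn, from left to right, this step is a hydroboration of an alkyne by a free monomeric borane, boron and hydrogen adding to one side over four centres.

I fix the geometries next. The saddle point and the minima on both sides were optimised at B3LYP-D3(BJ)/def2-SVP. Every other level here is a single point on those geometries. What I want to know is plain. How high is the barrier? How much energy separates the two sides? How far do these numbers differ from level to level?

Unless something else is named, barriers are counted from the separated molecules and given in electronic energy, in the gas phase, at B3LYP-D3(BJ)/def2-SVP. I begin at the geometry's own level. The climb to the saddle point comes out as a 29.7 kcal/mol barrier at B3LYP-D3(BJ)/def2-SVP in the gas phase, in electronic energy, above the separated molecules. Between the alkyne and borane on one side and the product on the other, the calculation finds a reaction energy of -56.2 kcal/mol at B3LYP-D3(BJ)/def2-SVP in the gas phase, in electronic energy, between the separate, relaxed molecules of the two sides.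

Now I change the basis set alone. Next comes B3LYP-D3(BJ)/6-31G(d). The step carries a 31.9 kcal/mol barrier at B3LYP-D3(BJ)/6-31G(d)//B3LYP-D3(BJ)/def2-SVP in the gas phase, in electronic energy, above the separated molecules. For the two sides I take a reaction energy of -56.1 kcal/mol at B3LYP-D3(BJ)/6-31G(d)//B3LYP-D3(BJ)/def2-SVP in the gas phase, in electronic energy, between the separate, relaxed molecules of the two sides. What is the shift against my starting level? With B3LYP-D3(BJ)/def2-SVP as the reference, B3LYP-D3(BJ)/6-31G(d)//B3LYP-D3(BJ)/def2-SVP gives a barrier, counted from the separated molecules, that is 2.2 kcal/mol higher, in electronic energy in the gas phase.

One level remains, and it keeps that basis set: B3LYP/6-31G(d). The saddle point stands at a 37.2 kcal/mol barrier at B3LYP/6-31G(d)//B3LYP-D3(BJ)/def2-SVP in the gas phase, in electronic energy, above the separated molecules. The two sides are separated by a reaction energy of -51.9 kcal/mol at B3LYP/6-31G(d)//B3LYP-D3(BJ)/def2-SVP in the gas phase, in electronic energy, between the separate, relaxed molecules of the two sides. And the shift for this one? With B3LYP-D3(BJ)/def2-SVP as the reference, B3LYP/6-31G(d)//B3LYP-D3(BJ)/def2-SVP gives a barrier, counted from the separated molecules, that is 7.5 kcal/mol higher, in electronic energy in the gas phase.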